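The question is which bonds the step below makes, and what the calculation gives for it. In `CC(=O)[N-:8][N+:5](C)=[CH2:7]` an acetyl group sits on N8 and a methyl group on N5, while C7 is a methylene end; in `C/[CH:2]=[CH:9]/[N+](=O)[O-]` a methyl group sits on C2 and a nitro group on C9. The product side holds `CC(=O)[N:8]1[N:5](C)[CH2:7][C@@H:9]([N+](=O)[O-])[C@@H:2]1C`. The step drawn here, read from left to right, is a 1,3-dipolar cycloaddition of an azomethine imine to an alkene. The azomethine imine carries a formal negative charge on N8 and a formal positive charge on N5, and N5 is doubly bonded to C7. The alkene is nitropropene, drawn with its methyl and nitro groups trans across C9-C2. The product is a pyrazolidine, a saturated five-membered ring of two nitrogens and three carbons. On the product side C7-C9 is a new bond, and N8-C2 is a new bond. C7-N5 drops to a single bond, and C9-C2 drops to a single bond. No bond between labelled atoms is lost outright. N5 and N8 carry no formal charge in the product. C9 now bears the nitro group, a hydrogen, C7 and C2; C2 bears the methyl group, a hydrogen, N8 and C9. Both C9 and C2 are drawn with a defined configuration in the product. The geometries come from B3LYP-D3(BJ)/def2-SVP and stay the same at both levels; each reaction energy is taken between the separate, relaxed molecules of the two sides; the comparison is of electronic energies in the gas phase. This step's reaction energy is -46.8 kcal/mol at B3LYP-D3(BJ)/def2-SVP and -38.0 kcal/mol at B3LYP-D3(BJ)/def2-TZVP: a shift of +8.8 kcal/mol. Over 238 counted steps of this class, the shift has a median of +8.8 kcal/mol, eight of ten from +8.0 kcal/mol to +10.1 kcal/mol; this step is among those counted and lies inside that span. With a further step of this class in hand, the estimate of the reaction energy at B3LYP-D3(BJ)/def2-TZVP is the value at B3LYP-D3(BJ)/def2-SVP plus 8.8 kcal/mol, usually to within 1.3 kcal/mol (how far that span reaches from its median); what the margin covers is the shift's spread among the counted steps, not the error of either level. Worked on this step, -46.8 kcal/mol plus 8.8 kcal/mol makes -38.0 kcal/mol: the value at B3LYP-D3(BJ)/def2-TZVP, to the tenth.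

How often such an estimate holds was counted on some computed cases of the class; for further cases it may hold less often.

On the same geometries the more reliable ωB97M-V/def2-TZVP gives this step a reaction energy of -48.9 kcal/mol.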